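`COc1cc2c(nccc2[C@H]2C[N:6](C(O2)=O)[CH:4]2[CH2:7][CH2:8][N:3]([CH3:5])[CH2:1][CH2:2]2)cc1`

The ring C7-C8-N3-C1-C2-C4 is what moves, and that is where the answer to your question about this molecule begins. Here is the whole structure: `COc1cc2c(nccc2[C@H]2C[N:6](C(O2)=O)[CH:4]2[CH2:7][CH2:8][N:3]([CH3:5])[CH2:1][CH2:2]2)cc1`. No bond forms or breaks: this is a piperidine ring passing out of its chair. Everything you are about to read concerns that ring and the groups it carries. A neural network potential named OrbMol v2 supplied geometries and energies. Now look at what sits on the ring. N3 is bonded to C1 and C8 inside the ring and to the methyl group C5 outside it. On the opposite side of the ring, C4 is bonded to C2 and C7 and carries N6. That nitrogen belongs to an oxazolidinone ring with a carbonyl group beside it, and further out that ring holds a quinoline bearing a methoxy group. C1, C2, C7 and C8 carry only hydrogens.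

The drawing leaves several things open. Which way do C5 and N6 point in the starting chair? The chair is the one in which C5 on N3 is axial and N6 on C4 is equatorial. Does that arrangement tell us where this chair ranks against the other one? A chair with an axial group need not be the lower of the ring's two chairs. Where does the ring go when it moves? The ring begins as a chair and finishes as a twist-boat. Does N3 change its shape on the way? The total of the bond angles around N3 is about 335° in the chair, 340° in the transition structure and about 335° in the twist-boat. And how does the ring as a whole pucker along the path? The total pucker of the ring goes from 0.55 Å in the chair to 0.55 Å in the transition state and to 0.78 Å in the twist-boat.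

That leaves the energies, the last open question. The potential approximates ωB97M-V with def2-TZVPD. Every value below uses a single reference. Counting starts at the starting minimum, in gas-phase electronic energy. The path climbs to a saddle point 11.8 kcal/mol above the start. One starting conformer lies behind the barrier. The step ends 5.5 kcal/mol above its start, and the twist-boat then faces 6.3 kcal/mol for the reverse step. Other ways out of this chair, and the other chair, were not computed.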